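The molecule `CO[C:9](=O)/[CH:1]=[N+:4](\C)[CH2-:3]` carries an ester group on C1 and a plain methylene end at C3, with N4, bearing a methyl group, between them. The alkyne `C[C:2]#[C:8]C(F)(F)F` has a methyl group on C2 and a trifluoromethyl group on C8. The reaction as drawn is `CO[C:9](=O)/[CH:1]=[N+:4](\C)[CH2-:3].C[C:2]#[C:8]C(F)(F)F>>CO[C:9](=O)[C@H:1]1[N:4](C)[CH2:3][C:8](C(F)(F)F)=[C:2]1C`. C1-C2 forms and C3-C8 forms, in the same step. The triple bond C2-C8 ends as a double bond, and the double bond C1-N4 ends as a single bond. The product has a five-membered ring with one nitrogen in it.

What is changed, and where does it sit? The ethyl member uses the alkyne `C[C:2]#[C:8]CC`, with an ethyl group on C8 in place of the trifluoromethyl group. The other molecule stays the same. The varied group therefore sits directly on C8, an atom that gains a bond.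

What should that change do to the barrier? The forecaster reasoned that the barrier should depend chiefly on how well the alkyne accepts electron density. It expected the ethyl and methyl groups to leave the triple bond a poor partner for the nucleophilic end C3. The forecaster thought that the trifluoromethyl group would withdraw density from the triple bond and, probably mistakenly, that C8 would become the electrophilic carbon, which in such an alkyne is usually the far carbon, C2. It concluded that the trifluoromethyl member should have the lower barrier, and it also guessed the size of the gap.

What follows is electronic energy at ωB97M-V/def2-TZVP on geometries from B3LYP-D3(BJ)/def2-SVP in the gas phase, with each barrier counted from the separated molecules, wherever nothing else is named. The blind forecast that the trifluoromethyl member would have the lower barrier holds: the barrier in electronic energy above the separated molecules at ωB97M-V/def2-TZVP//B3LYP-D3(BJ)/def2-SVP in the gas phase for the ethyl member, 5.6 kcal/mol, is higher than that for the trifluoromethyl member, -1.7 kcal/mol. On the size of the gap, the blind forecast of 4.0 kcal/mol for the gap by which the trifluoromethyl member would lie below the other, both barriers taken in electronic energy above the separated molecules at ωB97M-V/def2-TZVP//B3LYP-D3(BJ)/def2-SVP in the gas phase, came out 3.3 kcal/mol too small. Set side by side, the barrier in electronic energy above the separated molecules at ωB97M-V/def2-TZVP//B3LYP-D3(BJ)/def2-SVP in the gas phase of the trifluoromethyl member lies 7.3 kcal/mol below that of the ethyl member.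

How far have the forming bonds come at the saddle point? Bond orders are Wiberg bond orders in the IAO basis, at B3LYP-D3(BJ)/def2-SVP. The transition state is early in both members.

The bond to ask about now is C3-C8, on the carbon that carries the varied group. C3-C8 has made 22% of its change in bond order at the transition state of the trifluoromethyl member, and C3-C8 has made 27% of its change in bond order at the transition state of the ethyl member. At the transition state of the trifluoromethyl member, C3-C8 and C1-C2 are about equally far along. The two members are about the same in the mean share of their change in bond order that the two forming bonds have made and the share of its change in bond order that C1-C2 has made, all at the transition state.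

How evenly do the two new bonds develop? The synchronicity at the transition state of the trifluoromethyl member, 0.92, is larger than that at the transition state of the ethyl member, 0.86.

Where does the step end? The reaction energy in electronic energy between the separate, relaxed molecules of the two sides at ωB97M-V/def2-TZVP//B3LYP-D3(BJ)/def2-SVP in the gas phase for the ethyl member, -74.1 kcal/mol, is higher than that for the trifluoromethyl member, -79.6 kcal/mol.

And how do the two barriers stand at the level of the geometries? The barrier in electronic energy above the separated molecules at B3LYP-D3(BJ)/def2-SVP in the gas phase for the ethyl member, 2.1 kcal/mol, is higher than that for the trifluoromethyl member, -5.0 kcal/mol.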